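The bond to be made in `CC(C)/[N:3]=[C:6](\C)[N-:2][N+:8]#[C:7]c1ccoc1>>CC(C)[n:3]1[c:6](C)[n:2][n:8][c:7]1-c1ccoc1` is C7-N3, and no bond is drawn as breaking. N3, which bears the isopropyl group, is the chain atom that becomes bonded to C7. As drawn, the reactant has a triple bond C7-N8, a double bond C6-N3 and a single bond N2-C6, with the formal negative charge on N2 and the formal positive charge on N8. The product `C[c:6]1[n:2][n:8][c:7](-c2ccoc2)[n:3]1C(C)C` has a five-membered ring. Its ring atoms are N3, C6, N2, N8 and C7.

The second case, `C/[C:6](=[N:3]\C(C)C)[N-:2][N+:8]#[C:7]c1ccccc1Cl`, differs in one group and in nothing else: the 3-furyl group on C7 gives way to the 2-chlorophenyl group. The 3-furyl group is a five-membered ring holding one oxygen atom. The 2-chlorophenyl group is a six-membered carbon ring with a chlorine atom on the ring carbon next to the point of attachment. The varied group therefore stands directly on C7, one of the two atoms of the new bond, while the methyl group on C6 and the isopropyl group on N3 stay as they are.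

What does this exchange do to the barrier of the closure? What happens at the two atoms of the new bond? And where does each path end?

For the energies, the setting, unless another is named: electronic energy, ωB97M-V/def2-TZVP//B3LYP-D3(BJ)/def2-SVP, the gas phase, with a barrier measured from the minimum at the reactant end of the path. The 3-furyl member has a barrier of 3.1 kcal/mol in electronic energy above the minimum at the reactant end of the path at ωB97M-V/def2-TZVP//B3LYP-D3(BJ)/def2-SVP in the gas phase for the 3-furyl member. The 2-chlorophenyl member has a barrier of 4.1 kcal/mol in electronic energy above the minimum at the reactant end of the path at ωB97M-V/def2-TZVP//B3LYP-D3(BJ)/def2-SVP in the gas phase for the 2-chlorophenyl member. Set side by side, the barrier in electronic energy above the minimum at the reactant end of the path at ωB97M-V/def2-TZVP//B3LYP-D3(BJ)/def2-SVP in the gas phase of the 2-chlorophenyl member lies 1.1 kcal/mol above that of the 3-furyl member.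

Now the saddle point of each member. For what comes next, charges are IAO charges and bond orders are Wiberg bond orders in the IAO basis, at B3LYP-D3(BJ)/def2-SVP. Where on the path does each saddle point stand? In the calculation, the transition state is early in both members. The new bond joins C7, the bearer of the exchanged group, to N3. What charge do these two atoms carry at that point? The two members are about the same in the charge on C7 and the charge on N3, all at the transition state.

The path ends at the ring product in each case, and the reaction energy in electronic energy between the minima at the two ends of the path at ωB97M-V/def2-TZVP//B3LYP-D3(BJ)/def2-SVP in the gas phase for the 3-furyl member, -61.1 kcal/mol, and that for the 2-chlorophenyl member, -61.4 kcal/mol, are about the same.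

A second pair of barriers stands beside these. The 3-furyl member shows a barrier of 4.1 kcal/mol in electronic energy above the minimum at the reactant end of the path at B3LYP-D3(BJ)/def2-SVP in the gas phase for the 3-furyl member. The 2-chlorophenyl member shows a barrier of 5.0 kcal/mol in electronic energy above the minimum at the reactant end of the path at B3LYP-D3(BJ)/def2-SVP in the gas phase for the 2-chlorophenyl member.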